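The question: which bonds change in `C=CC[N+:3](=[CH2:2])[O-:8].FC(F)(F)C(F)(F)[CH:6]=[CH2:5]>>C=CC[N:3]1[CH2:2][CH2:5][C@@H:6](C(F)(F)C(F)(F)F)[O:8]1`, and what stands at the reacting atoms?

The step drawn here, read from left to right, is a 1,3-dipolar cycloaddition of a nitrone to an alkene.

The nitrone `C=CC[N+:3](=[CH2:2])[O-:8]` has its reacting atoms at the two ends of a three-atom unit: C2, a methylene carbon with two hydrogens, is joined by a double bond to N3, and N3 is joined by a single bond to O8. N3 carries a formal positive charge and O8 a formal negative charge. The third substituent on N3 is an allyl group, attached through its methylene carbon. The alkene `[CH2:5]=[CH:6]C(F)(F)C(F)(F)F` has its reacting atoms in the double bond C5-C6. C5 is a terminal methylene carbon with two hydrogens. C6 carries one hydrogen and a pentafluoroethyl group, whose carbon on C6 holds two fluorines and whose outer carbon holds three. Two bonds form: C2-C5 joins the methylene end of the nitrone to the methylene end of the alkene, and O8-C6 joins the oxygen to the carbon that bears the pentafluoroethyl group. C2-N3 drops to a single bond, and C5-C6 drops to a single bond. In the product `C=CC[N:3]1[CH2:2][CH2:5][C@@H:6](C(F)(F)C(F)(F)F)[O:8]1` the formal charges are gone from N3 and O8, and a five-membered ring runs N3, C2, C5, C6, O8. C6 is a stereocentre there, drawn with one configuration, its four different neighbours being hydrogen, O8, C5 and the pentafluoroethyl group.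

The geometries are those optimised in the gas phase, and a solvent model enters by single-point energies on them; each barrier stands above the separated molecules; every barrier here is an electronic energy at B3LYP-D3(BJ)/def2-SVP. In a conductor-like polarizable continuum model of acetonitrile this step's barrier is 5.6 kcal/mol; in the SMD (solvation model based on density) continuum model of acetonitrile it is 4.3 kcal/mol; that makes a shift of -1.3 kcal/mol. In the class as counted, 513 steps, the shifts centre on a median of -0.6 kcal/mol, with eight of ten inside -1.0 kcal/mol to -0.1 kcal/mol; this step belongs to those counted and lies below that span. As for a further step of this class, take 0.6 kcal/mol off its barrier in the conductor-like model of acetonitrile to estimate the one in the SMD model of acetonitrile; that estimate has a margin of 0.5 kcal/mol, the farthest that the span runs from its median; the margin is as wide as the shift scatters in the class and says nothing of a model's accuracy; with 0.5 kcal/mol of margin on 0.6 kcal/mol, eight cases of ten share the sign of the shift, while its size runs from -1.0 kcal/mol to -0.1 kcal/mol. Taking this step as the case, 5.6 kcal/mol less 0.6 kcal/mol is 5.0 kcal/mol, beside 4.3 kcal/mol computed in the SMD model of acetonitrile; the two lie 0.7 kcal/mol apart, outside the margin; with nothing taken off the gap would be 1.3 kcal/mol. On the same geometries the more reliable ωB97M-V/def2-TZVP puts this step's gas-phase barrier 7.5 kcal/mol higher than B3LYP-D3(BJ)/def2-SVP does.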